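`C[C:6]#[N+:2][CH2-:4].C[C:7](CC#N)=[CH2:5]>>C[C:6]1=[N:2][CH2:4][C@@:7](C)(CC#N)[CH2:5]1`

`C[C:6]#[N+:2][CH2-:4].C[C:7](C1CCC1)=[CH2:5]>>C[C:6]1=[N:2][CH2:4][C@@:7](C)(C2CCC2)[CH2:5]1`

Each of the two reactions drawn here, read from left to right, is a 1,3-dipolar cycloaddition of a nitrile ylide to an alkene.

The nitrile ylide is the same molecule in the cyanomethyl member and the cyclobutyl member: a chain of three atoms, C6, N2 and C4, with a carbon-nitrogen triple bond at the C6 end, a methyl group on C6 and a methylene carbon at C4. As drawn, N2 carries the positive formal charge and C4 the negative one. The alkene has the same core in both members: a terminal methylene carbon, C5, joined by the double bond C5-C7 to C7, which bears a methyl group. Two bonds form in each reaction, C6-C5 and C4-C7, and no bond breaks as drawn; C5-C7 drops to a single bond. The one group that is changed stands on C7, an atom that gains a bond. In the cyanomethyl member it is a methylene carrying a cyano group; in the cyclobutyl member it is a four-membered carbon ring, attached through one of its ring carbons. Each product is a five-membered ring of C6, N2, C4, C7 and C5 containing a carbon-nitrogen double bond. In it, C7 is bonded to C4, C5, the methyl group and the changed group.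

Both members' barriers are counted from the separated molecules; the energies at both levels rest on the geometries optimised at B3LYP-D3(BJ)/def2-SVP; gaps of 1.0 kcal/mol or less are left uncalled; the kind of energy and the medium stay the same throughout: electronic energy, in the gas phase.

The barriers at B3LYP-D3(BJ)/def2-SVP are 3.2 kcal/mol for the cyanomethyl member and 6.1 kcal/mol for the cyclobutyl member: the two lie 2.9 kcal/mol apart, and the cyanomethyl member has the lower barrier.

At ωB97M-V/def2-TZVP the calculation gives 6.4 kcal/mol for the cyanomethyl member and 9.4 kcal/mol for the cyclobutyl member, a gap of 3.0 kcal/mol with the cyanomethyl member as the lower.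

Going from B3LYP-D3(BJ)/def2-SVP to ωB97M-V/def2-TZVP, the barrier of the cyanomethyl member moves by +3.2 kcal/mol, that of the cyclobutyl member by +3.3 kcal/mol; the gap, the cyclobutyl member's barrier less the cyanomethyl member's, goes from +2.9 kcal/mol to +3.0 kcal/mol: a move of 0.1 kcal/mol.

Over 84 counted pairs, made of 96 reactions of this class, by size, the median move is 2.8 kcal/mol for a barrier and 0.2 kcal/mol for a gap, and eight gaps of ten move by 0.5 kcal/mol or less; of the 57 pairs whose gap is called at B3LYP-D3(BJ)/def2-SVP, the order at ωB97M-V/def2-TZVP is the same in 56, the reverse in none and too close to call in 1; the class's count takes in this pair too.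

With a further pair of the class in view, what the gap is at B3LYP-D3(BJ)/def2-SVP serves as the estimate at ωB97M-V/def2-TZVP, and eight of ten stay within 0.5 kcal/mol of that; against a gap's 0.2 kcal/mol, a barrier's own median move is 2.8 kcal/mol: twice as much or more; what is counted is what the change of level does to a pair's gap, not the error of either level.

Here the gap moves by 0.1 kcal/mol, which is within the allowance of 0.5 kcal/mol; and the order stands: the lower barrier is the cyanomethyl member's at B3LYP-D3(BJ)/def2-SVP and at ωB97M-V/def2-TZVP.

How often such an estimate holds was counted on some computed cases of the class; for further cases it may hold less often.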